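Start with what you can read off the drawing, the groups on and next to the reacting atoms: `C[C:8](=[S:1])[O:6][c:3]1ccccc1C(=O)C(F)(F)F>>C[C:8]([S:1][c:3]1ccccc1C(=O)C(F)(F)F)=[O:6]`. As drawn, from left to right, this step is a 1,3 shift of an aryl group from oxygen to sulfur in O-aryl thiono compounds. What does C3 carry? It is a carbon of a benzene ring, bonded to O6. One of its two ring neighbours bears only hydrogen. The other bears a ketone carbonyl, and the far side of that carbonyl is a trifluoromethyl group. What sits on the other side of O6? That oxygen has a single bond to C8, and C8 bears a methyl group and a double bond to S1. S1 has no further partner in the reactant, and it stands at the end of the thiocarbonyl group. You have a chain of three atoms, O6, C8 and S1, with the ring carbon C3 attached at the oxygen end. Which bonds must change? C3-O6 breaks and C3-S1 forms. In the same step, C8-S1 drops to a single bond and O6-C8 rises to a double bond. What is new in the product? C3 now bears S1, S1 links the ring to C8, and O6 is a carbonyl oxygen on C8: the product is a thioester. Both barriers are electronic energies in the gas phase, counted from the reactant at its lowest located minimum, on geometries from B3LYP-D3(BJ)/def2-SVP. At B3LYP-D3(BJ)/def2-SVP this step's barrier is 36.8 kcal/mol, at ωB97M-V/def2-TZVP 37.3 kcal/mol: a move by +0.5 kcal/mol. The median move among 253 steps of its class computed alike is +1.6 kcal/mol; eight of ten of those steps lie between +1.0 kcal/mol and +2.2 kcal/mol: this step lies under the lower end of that span. The barrier at ωB97M-V/def2-TZVP of a next step computed alike is estimated by its barrier at B3LYP-D3(BJ)/def2-SVP with the class's median added, give or take 0.6 kcal/mol: in the class itself that held for eight of ten or more of the steps. If nothing is added, this step's barrier at B3LYP-D3(BJ)/def2-SVP is 0.5 kcal/mol off the one at ωB97M-V/def2-TZVP; the sum with the median, 38.4 kcal/mol, is 1.1 kcal/mol off, outside the allowance; here the barrier at B3LYP-D3(BJ)/def2-SVP taken as it is lies nearer than the sum. The 253 steps counted include this step.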